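`Fc1cccc([C:5]([C:2]2=[C:4]([CH3:6])CCC2)=[O:3])c1>>Fc1cccc(/[C:5](=[C:2]2\CCC[C:4]2=[CH2:6])[OH:3])c1`

`C1CC([C:5]([C:2]2=[C:4]([CH3:6])CCC2)=[O:3])C1>>C1CC(/[C:5](=[C:2]2\CCC[C:4]2=[CH2:6])[OH:3])C1`

Each of the two reactions drawn here, read from left to right, is a [1,5] sigmatropic shift of hydrogen from a methyl group, cis to the carbonyl group, to the oxygen of an enone or enal, giving a dienol.

The 3-fluorophenyl member and the cyclobutyl member share everything in the drawing except one group. Each reactant is built on a five-membered carbon ring that holds one double bond. That double bond joins C2 and C4. C2 carries the carbonyl carbon C5, which is double-bonded to O3, and C4 carries the methyl carbon C6, one of whose hydrogens is H6. The other three ring atoms are methylene carbons, and no bond to them changes. In both reactions the H6-O3 bond forms and the H6-C6 bond breaks in the same step. Between these two ends, C6-C4 rises to a double bond, C2-C5 rises to a double bond, C4-C2 drops to a single bond, and C5-O3 drops to a single bond.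

The one group that differs stands on C5. In the 3-fluorophenyl member it is a phenyl ring with fluorine at the meta position relative to C5. In the cyclobutyl member it is a saturated four-membered carbon ring, joined to C5 through one ring carbon. C5 is at neither end of the bond that forms or the bond that breaks; it is the direct neighbour of O3, the atom that receives H6. Each product is a dienol: O3 is a hydroxyl oxygen on C5, C5 is double-bonded to the ring carbon C2, and C4 carries C6 as an exocyclic methylene. The varied group remains on C5.

The numbers compared are electronic energies in the gas phase; no lower barrier is named where the two lie within 1.0 kcal/mol; the zero of both barriers is the reactant at its lowest located minimum; no structure is optimised anew for either level: the geometries are those of B3LYP-D3(BJ)/def2-SVP.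

The barriers at B3LYP/def2-SVP are 27.8 kcal/mol for the 3-fluorophenyl member and 29.7 kcal/mol for the cyclobutyl member, a gap of 1.9 kcal/mol with the 3-fluorophenyl member as the lower.

The 3-fluorophenyl member's barrier stands at 28.1 kcal/mol and the cyclobutyl member's at 29.4 kcal/mol at B3LYP-D3(BJ)/def2-SVP; the 3-fluorophenyl member's is the lower by 1.3 kcal/mol.

The change from B3LYP/def2-SVP to B3LYP-D3(BJ)/def2-SVP moves the 3-fluorophenyl member's barrier by +0.3 kcal/mol and the cyclobutyl member's by -0.3 kcal/mol; the cyclobutyl member's barrier less the 3-fluorophenyl member's makes a gap of +1.9 kcal/mol before the change and of +1.3 kcal/mol after, a move of 0.6 kcal/mol.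

With 148 pairs of 120 reactions of this class counted, a single barrier moves by a median of 0.3 kcal/mol, the gap of a pair by a median of 0.1 kcal/mol, signs left aside; eight of ten gaps stay within 0.5 kcal/mol; 57 of the pairs have a gap that is called at B3LYP/def2-SVP: at B3LYP-D3(BJ)/def2-SVP the order is kept in 47 of these, turned round in none and too close to call in 10; this pair is among those counted.

Should a further pair of this class come up, the gap at B3LYP-D3(BJ)/def2-SVP is usually found within 0.5 kcal/mol of the gap at B3LYP/def2-SVP; a barrier by itself moves by 0.3 kcal/mol in the median, at least twice as far as a gap (0.1 kcal/mol); what is counted is what the change of level does to a pair's gap, not the error of either level.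

This pair's gap moves by 0.6 kcal/mol, beyond the allowance of 0.5 kcal/mol; the 3-fluorophenyl member has the lower barrier at B3LYP/def2-SVP and at B3LYP-D3(BJ)/def2-SVP alike: the order holds.

How often such an estimate holds was counted on some computed cases of the class; for further cases it may hold less often.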